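Start with what sits on the reacting atoms. The azide `C[Si](C)(C)[N:6]=[N+:2]=[N-:4]` carries a trimethylsilyl group on N6, while N4 at the other end of the three-nitrogen chain carries nothing and N2 lies between them. The alkene `C[C:8](C#N)=[CH2:3]` has two unlike ends. C3 is a plain methylene carbon. C8 holds both a methyl group and a cyano group.

Two new bonds close a five-membered ring, and there are two ways to line up the partners. In one, the substituted carbon at terminal nitrogen path, N6-C3 forms and N4-C8 forms, giving `C[C@:8]1(C#N)[CH2:3][N:6]([Si](C)(C)C)[N:2]=[N:4]1`. In the rival, the substituted carbon at substituted nitrogen path, N6-C8 forms and N4-C3 forms, giving `C[C@@:8]1(C#N)[CH2:3][N:4]=[N:2][N:6]1[Si](C)(C)C`. In both products the silyl group stays on N6, the ring keeps a double bond between N2 and N4, and C8 becomes a carbon with four non-hydrogen neighbours. What differs is whether that carbon ends up next to the silylated nitrogen or across the ring from it. At either transition state the reacting atoms form a ring of five atoms.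

What would one make of this fork from the drawings alone? The forecaster reasoned that the cyano group would pull electron density away from C3 and leave that carbon as the end of the alkene open to attack. It thought that N6 would act as the nucleophilic end of the azide and that N4 would be the electrophilic end. The forecaster reasoned that pairing N6 with C3 and N4 with C8 would be the pairing that the electronics call for. The forecaster argued that space would speak the same way, since the silyl group on N6 would be kept apart from the methyl and cyano groups on C8. The forecaster expected that the substituted carbon at terminal nitrogen path would have the lower barrier, by a clear margin.

A word on the energies: unless something else is named, an energy here is an electronic energy at ωB97M-V/def2-TZVP on geometries from B3LYP-D3(BJ)/def2-SVP in the gas phase, and a barrier is counted from the separated molecules. On the ordering of the two barriers, the blind forecast that the substituted carbon at terminal nitrogen path would have the lower barrier does not hold: the barrier in electronic energy above the separated molecules at ωB97M-V/def2-TZVP//B3LYP-D3(BJ)/def2-SVP in the gas phase on the substituted carbon at terminal nitrogen path, 21.9 kcal/mol, is higher than that on the substituted carbon at substituted nitrogen path, 20.8 kcal/mol. The blind forecast of 2.5 kcal/mol for the gap by which the substituted carbon at terminal nitrogen path would lie below the other, both barriers taken in electronic energy above the separated molecules at ωB97M-V/def2-TZVP//B3LYP-D3(BJ)/def2-SVP in the gas phase, came out 3.6 kcal/mol too large. Put as a difference between the rivals, the barrier in electronic energy above the separated molecules at ωB97M-V/def2-TZVP//B3LYP-D3(BJ)/def2-SVP in the gas phase of the substituted carbon at substituted nitrogen path lies 1.1 kcal/mol below that of the substituted carbon at terminal nitrogen path. In the calculation, the substituted carbon at substituted nitrogen path is favoured over the substituted carbon at terminal nitrogen path, of the paths computed.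

Next, what the two saddle points look like. For the quantities that follow, charges are IAO charges and bond orders are Wiberg bond orders in the IAO basis, at B3LYP-D3(BJ)/def2-SVP. Several of these gauges come first: the two paths are about the same in the mean share of their change in bond order that the two forming bonds have made, the charge on N6, the charge on N4 and the synchronicity, all at the transition state. The alkene carbons are the place to look next. With C8 bonding to N4, the optimised structure shows a charge of -0.21 e on C3 at the transition state of the substituted carbon at terminal nitrogen path and a charge of -0.05 e on C8. With C8 bonding to N6, it shows a charge of 0.00 e on C8 at the transition state of the substituted carbon at substituted nitrogen path and a charge of -0.26 e on C3.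

How do the two ring products compare in energy? Here the reaction energy in electronic energy between the separate, relaxed molecules of the two sides at ωB97M-V/def2-TZVP//B3LYP-D3(BJ)/def2-SVP in the gas phase on the substituted carbon at terminal nitrogen path, -20.2 kcal/mol, and that on the substituted carbon at substituted nitrogen path, -21.0 kcal/mol, are about the same.

The last question is how the comparison looks at the method used for the geometries themselves, and there the barrier in electronic energy above the separated molecules at B3LYP-D3(BJ)/def2-SVP in the gas phase on the substituted carbon at terminal nitrogen path, 16.5 kcal/mol, is higher than that on the substituted carbon at substituted nitrogen path, 14.4 kcal/mol.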